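`O=[C:9]1[O:1][C@@H:6]2[CH:2]=[CH:11][C@@:8]1(Cl)[CH:3]=[C:5]2c1cccs1>>O=[C:9]=[O:1].Cl[c:8]1[cH:11][cH:2][cH:6][c:5](-c2cccs2)[cH:3]1`

`C[C@:8]12[CH:11]=[CH:2][C@H:6]([O:1][C:9]1=O)[C:5](c1cccs1)=[CH:3]2>>C[c:8]1[cH:11][cH:2][cH:6][c:5](-c2cccs2)[cH:3]1.O=[C:9]=[O:1]`

The pair shown is made of two reactions of a single class: from left to right as drawn, a retro-Diels-Alder loss of carbon dioxide from the bicyclic adduct of a 2-pyrone and an alkyne each time.

The two reactants differ at one place: the group on C8, a chlorine atom in the chloro member and a methyl group in the methyl member. On the left-hand side of each reaction stands one bicyclic molecule with C6 and C8 as its bridgeheads. Three bridges link these two atoms: the cyclic ester bridge through O1 and C9, with C9 as the carbonyl carbon; the bridge through C2 and C11, drawn with a double bond; and the bridge through C5 and C3, also drawn with a double bond and carrying a thiophene ring on C5.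

On the right-hand side stand two molecules: carbon dioxide, made of C9, O1 and the carbonyl oxygen of C9, and a benzene ring built from C8, C11, C2, C6, C5 and C3. Two bonds break in both reactions, C8-C9 and C6-O1. No new bond joins atoms that stand apart on the left-hand side. O1-C9 rises to a double bond. C8-C11, C8-C3, C2-C6 and C6-C5, drawn single on the left-hand side, gain double-bond character as bonds of the benzene ring. C11-C2 and C3-C5, drawn double on the left-hand side, are ring bonds of that benzene ring on the right.

The changed group stands directly on an atom whose bonds change: C8 is one end of C8-C9. On the right-hand side the group is still on C8, and C3 lies between C8 and C5 in the benzene ring.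

Lower means further towards the negative; at 1.0 kcal/mol or less apart, two reaction energies are too close to call; what is compared throughout is the electronic reaction energy in the gas phase; both reaction energies are defined alike: the difference between the separate, relaxed molecules of the two sides, with the left-hand side subtracted; at neither level is a structure relaxed again: reactants and products stand as optimised at B3LYP-D3(BJ)/def2-SVP.

At M06-2X/def2-TZVP, -49.8 kcal/mol is computed as the reaction energy of the chloro member, -44.5 kcal/mol as that of the methyl member; the two differ by 5.3 kcal/mol, with the chloro member the lower.

The chloro member has a reaction energy of -46.9 kcal/mol at ωB97M-V/def2-TZVP, the methyl member one of -42.2 kcal/mol: a difference of 4.7 kcal/mol, and the chloro member lies lower.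

Run the methyl member's reaction forwards and the chloro member's backwards, on paper: the energy of that exchange is the methyl member's reaction energy less the chloro member's.

The step from M06-2X/def2-TZVP to ωB97M-V/def2-TZVP changes the reaction energy of the chloro member by +2.9 kcal/mol and that of the methyl member by +2.3 kcal/mol; the difference reads +5.3 kcal/mol at M06-2X/def2-TZVP and +4.7 kcal/mol at ωB97M-V/def2-TZVP and so changes by 0.6 kcal/mol.

For this class the count runs over 326 pairs, which draw on 245 reactions: one reaction energy shifts by 2.7 kcal/mol and a pair's difference by 0.2 kcal/mol (median sizes); in eight pairs out of ten the difference changes by 0.3 kcal/mol at most; a lower member can be named at M06-2X/def2-TZVP in 242 pairs: at ωB97M-V/def2-TZVP the same member is lower in 228, the other in none, and the call is too close in 14; that count includes this pair.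

Given a further pair from this class, the difference at M06-2X/def2-TZVP serves as the estimate at ωB97M-V/def2-TZVP, to within 0.3 kcal/mol eight times out of ten; of the 242 ranked pairs the ranking survives in 228; one reaction energy alone shifts by 2.7 kcal/mol in the median, at least double the 0.2 kcal/mol of a difference; the accuracy of either level is not what these counts test.

The rule, applied to this pair, misses by 0.6 kcal/mol, outside the 0.3 kcal/mol allowed; at M06-2X/def2-TZVP as at ωB97M-V/def2-TZVP, the lower reaction energy belongs to the chloro member.

How often such an estimate holds was counted on some computed cases of the class; for further cases it may hold less often.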